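In `CC(=O)[N-:3][N+:6](C)=[CH2:5].COC(=O)O[CH:8]=[CH2:4]>>COC(=O)O[C@H:8]1[N:3](C(C)=O)[N:6](C)[CH2:5][CH2:4]1`, the bonds to make are C5-C4 and N3-C8, while C5-N6 and C4-C8 each drop to a single bond. The step drawn here, read from left to right, is a 1,3-dipolar cycloaddition of an azomethine imine to an alkene.

Note to self, left partner first: it's a chain of three atoms, C5, N6 and N3. N3 is the end with the formal negative charge, and it carries an acetyl group. N6 is the middle atom, with the formal positive charge and a methyl group, and it is double-bonded to C5. C5 is a methylene end with two hydrogens. Right partner: methyl vinyl carbonate, with its alkene between C4 and C8. C4 is the terminal methylene, with two hydrogens. C8 has one hydrogen and the methoxycarbonyloxy group, attached through oxygen. Watch the pairing here: the methylene end of the chain goes to the methylene of the alkene, and the acetyl-bearing nitrogen goes to the oxygen-bearing carbon. The transition state of this step has the exo shape, with methoxycarbonyloxy as the reference group. New in the product: a five-membered ring of N3, N6, C5, C4 and C8, with no formal charge left on either nitrogen. C8 is now a stereocentre, bearing N3, C4, its hydrogen and the carbonate oxygen.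

One level throughout, B3LYP-D3(BJ)/def2-SVP, geometries and harmonic frequencies included; 298.15 K, ideal gases at 1 atm each; in this class two molecules meet at the saddle point; each barrier is taken from the separated molecules. A free energy of activation holds more than the electronic barrier: the changes in zero-point energy and thermal enthalpy, and the entropy change times minus the temperature. This step's barrier is 3.8 kcal/mol in electronic energy and 18.8 kcal/mol in free energy: a correction of +15.0 kcal/mol. Taken alone the entropy term amounts to +14.1 kcal/mol; joining two freely moving molecules into one unit at the saddle point trades translation and rotation for vibration. +14.6 kcal/mol is the median correction over 101 of the class's steps, and +13.8 kcal/mol to +15.4 kcal/mol holds four in five of them; the step told here lies inside that range. With only the electronic barrier of a further step in hand: add 14.6 kcal/mol, keep 0.8 kcal/mol as margin; at least four of five counted steps lay inside. 3.8 kcal/mol plus 14.6 kcal/mol makes 18.4 kcal/mol; computed: 18.8 kcal/mol; the gap, 0.4 kcal/mol, lies inside the margin.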